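Which bonds have to be made and broken, named by their atom labels, in `COC(=O)[C@@H:2](C)[C:9](=O)[CH:7]=[N+:6]=[N-:4]>>COC(=O)[C@@H:2](C)[CH:7]=[C:9]=O.[N:6]#[N:4]`? The step drawn here, read from left to right, is a Wolff rearrangement.

C2-C7 has to be made, and C2-C9 and C7-N6 have to be broken. The reactant is a methyl ester that also holds a diazo ketone in the same chain. C2 is its stereocentre and carries four groups: a hydrogen, a methyl group, the ester carbon and the ketone carbon C9. C9 bears the ketone oxygen and is joined on its other side to C7. C7 carries one hydrogen and the diazo group, in which N6 has a formal positive charge and N4 a formal negative charge. These two charges sit on neighbouring atoms, and the molecule as a whole is neutral. The ester group and the methyl group stay on C2 in the drawing, as does the hydrogen on C2, and the hydrogen on C7 stays on C7.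

Two molecules stand on the right-hand side. One is a nitrogen molecule, with N6 and N4 joined by a triple bond and carrying no formal charge. The other is a ketene: C9-C7 rises to a double bond, so C9 now bears a double bond to its oxygen and a double bond to C7, while C7 bears its hydrogen and C2. The stereo mark written at C2 is the same on both sides, with C7 standing in the written place that C9 held.

The geometries come from B3LYP-D3(BJ)/def2-SVP; the barriers, electronic energies in the gas phase, count from the reactant at its lowest located minimum. +0.2 kcal/mol: by so much this step's barrier moves from B3LYP/def2-SVP, 47.3 kcal/mol, to B3LYP-D3(BJ)/def2-SVP, 47.5 kcal/mol. Over 97 steps of the class, computed alike, that change has a median of 0.0 kcal/mol; its middle eight tenths run from -0.7 kcal/mol to +0.8 kcal/mol: this step lies inside that span. A small median move, 0.0 kcal/mol: on a next step of this class computed alike allow for 0.8 kcal/mol around the barrier at B3LYP/def2-SVP with the median added: so near the sum came to the barrier at B3LYP-D3(BJ)/def2-SVP in eight of ten or more of these steps. This step's own sum, 47.3 kcal/mol, misses its barrier at B3LYP-D3(BJ)/def2-SVP by 0.2 kcal/mol: within the allowance. With the geometries unchanged, a better level, ωB97M-V/def2-TZVP, gives this step a barrier of 36.9 kcal/mol.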